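I start from the drawing: `C[C:4]1(C)[O:3][CH:9]=[C:1]1Br>>C[C:4](C)=[C:1](Br)[CH:9]=[O:3]`. Two methyl groups sit on C4. A bromine atom sits on C1. C9 carries one hydrogen. The ring as drawn has four atoms. O3 links C4 to C9, and C1 links C9 to C4. The double bond of the ring lies between C9 and C1. That settles the class of the step.

As drawn, from left to right, this step is a four-electron ring opening of a 2H-oxete.

Now the bookkeeping. O3-C4 breaks. No new bond forms between separate atoms. C9-C1 drops to a single bond. C1-C4 rises to a double bond. O3-C9 rises to a double bond. I commit to that list and move on.

What is open? How long is the breaking bond at the transition state? How far has it come? Where do the other three bonds stand at that point? Does charge gather on O3 as its bond to C4 goes? And how high is the climb?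

I fix my terms here: by bond order is meant the Wiberg bond order in the IAO basis, by charge the IAO charge, at B3LYP-D3(BJ)/def2-SVP.

I go to the saddle point. The breaking bond starts out as O3-C4 measuring 1.50 Å at the reactant end of the path. In the optimised structure of the saddle point I find O3-C4 measuring 2.08 Å at the transition state, and O3-C4 with a bond order of 0.42. O3-C4 has made 56% of its change in bond order.

Next, the three bonds of the carbon and oxygen chain. The calculation has O3-C9 with a bond order of 1.38, C1-C4 with a bond order of 1.17 and C9-C1 with a bond order of 1.50.

Where does this place the saddle point between reactant and product? The transition state is central. How many stages are there on the way? The path has a single stage.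

Now the charges on the two ends of the breaking bond. On the oxygen end I see O3 with a charge of -0.37 e at the reactant end of the path, and then O3 with a charge of -0.45 e at the transition state. On the carbon end I see C4 with a charge of 0.26 e at the reactant end of the path, and then C4 with a charge of 0.27 e at the transition state.

That leaves the energy, and I state my setting. The setting, unless another is named: enthalpy, PBE0-D3(BJ)/def2-SVP//B3LYP-D3(BJ)/def2-SVP, the gas phase, with a barrier measured from the minimum at the reactant end of the path.

How high is the climb? The computed profile has a barrier that comes to 26.3 kcal/mol in enthalpy above the minimum at the reactant end of the path at PBE0-D3(BJ)/def2-SVP//B3LYP-D3(BJ)/def2-SVP in the gas phase.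

Where does the step end? The open-chain product lies at a reaction energy of -22.0 kcal/mol in enthalpy between the minima at the two ends of the path at PBE0-D3(BJ)/def2-SVP//B3LYP-D3(BJ)/def2-SVP in the gas phase.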